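`O=[c:8]1[o:2][c:1](-c2ccc(Oc3ccccc3)cc2)[n:5][s:4]1`

The reactant is a five-membered ring of two carbons, one oxygen, one nitrogen and one sulfur. C1 bears a phenyl ring with a phenoxy group in its para position, and C8 carries the exocyclic carbonyl oxygen between O2 and S4. N5 links C1 to S4. The step as drawn runs `O=[c:8]1[o:2][c:1](-c2ccc(Oc3ccccc3)cc2)[n:5][s:4]1>>O=[C:8]=[O:2].c1ccc(Oc2ccc([C:1]#[N+:5][S-:4])cc2)cc1`. As drawn, from left to right, this step is a loss of carbon dioxide from a 1,3,4-oxathiazol-2-one to a nitrile sulfide. Two bonds break, C1-O2 and S4-C8. In the products as drawn, C1-N5 is a triple bond and C8-O2 is a double bond of carbon dioxide, with a formal positive charge on N5 and a formal negative charge on S4.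

The forecaster reasoned that the ring would lose some delocalization through its nitrogen-sulfur and carbonyl units. The aryl group on C1 should be the main support of the forming nitrile sulfide, and the para aryloxy group should lower the barrier slightly. The product dipole should be only modestly stabilized. Carbon dioxide should pay back much of the cost of breaking the two ring bonds. The forecaster judged the nitrile sulfide to be high in energy, and it concluded that the step would stay uphill in electronic energy.

The level is ωB97M-V/def2-TZVP//B3LYP-D3(BJ)/def2-SVP in the gas phase and the energies are given in electronic energy, unless something else is named; a barrier is counted from the reactant at its lowest located minimum. The first question is the height of the saddle point. The step has a 40.4 kcal/mol barrier in electronic energy above the reactant at its lowest located minimum at ωB97M-V/def2-TZVP//B3LYP-D3(BJ)/def2-SVP in the gas phase in the calculation. The blind forecast of 32.0 kcal/mol for the barrier in electronic energy above the reactant at its lowest located minimum at ωB97M-V/def2-TZVP//B3LYP-D3(BJ)/def2-SVP in the gas phase came out 8.4 kcal/mol too low.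

Zero-point energy comes next, and with it the step has a 38.4 kcal/mol barrier in electronic energy with zero-point energy above the reactant at its lowest located minimum at ωB97M-V/def2-TZVP//B3LYP-D3(BJ)/def2-SVP in the gas phase. Going from electronic energy to electronic energy with zero-point energy at B3LYP-D3(BJ)/def2-SVP in the gas phase lowers the barrier, counted from the reactant at its lowest located minimum, by 2.1 kcal/mol. The enthalpy of activation is the heat taken up at constant pressure in going from the reactant to the saddle point. On that scale the step shows a 38.9 kcal/mol barrier in enthalpy above the reactant at its lowest located minimum at ωB97M-V/def2-TZVP//B3LYP-D3(BJ)/def2-SVP in the gas phase. Next in the series stands a 37.5 kcal/mol barrier in free energy (harmonic, 1 atm) above the reactant at its lowest located minimum at ωB97M-V/def2-TZVP//B3LYP-D3(BJ)/def2-SVP in the gas phase. With the low modes after Grimme the step has a 37.7 kcal/mol barrier in free energy (low modes after Grimme, 1 atm) above the reactant at its lowest located minimum at ωB97M-V/def2-TZVP//B3LYP-D3(BJ)/def2-SVP in the gas phase. The standard state comes at the end of the series: the harmonic treatment has a 37.5 kcal/mol barrier in free energy (harmonic, 1 M) above the reactant at its lowest located minimum at ωB97M-V/def2-TZVP//B3LYP-D3(BJ)/def2-SVP in the gas phase, and the Grimme treatment has a 37.7 kcal/mol barrier in free energy (low modes after Grimme, 1 M) above the reactant at its lowest located minimum at ωB97M-V/def2-TZVP//B3LYP-D3(BJ)/def2-SVP in the gas phase.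

What remains is where the step leads. The path ends at a reaction energy of 17.3 kcal/mol in electronic energy between the minima at the two ends of the path at ωB97M-V/def2-TZVP//B3LYP-D3(BJ)/def2-SVP in the gas phase. The geometry method gives a reaction energy of 8.6 kcal/mol in electronic energy between the minima at the two ends of the path at B3LYP-D3(BJ)/def2-SVP in the gas phase. The separated products come to a reaction energy of 21.8 kcal/mol in electronic energy between the separate, relaxed molecules of the two sides at ωB97M-V/def2-TZVP//B3LYP-D3(BJ)/def2-SVP in the gas phase. The blind forecast of 8.0 kcal/mol for the reaction energy in electronic energy between the separate, relaxed molecules of the two sides at ωB97M-V/def2-TZVP//B3LYP-D3(BJ)/def2-SVP in the gas phase came out 13.8 kcal/mol too low.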